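`C[C:8]1=[CH:9][C@H:4](C)[C:6](=[O:2])[CH2:7]1`

The question is what replacing the methyl group on C8 by a trifluoromethyl group does to the barrier for loss of carbon monoxide, and what the transition state of each member shows. Both reactants are five-membered cyclic ketones with one double bond in the ring. The methyl member starts from `C[C:8]1=[CH:9][C@H:4](C)[C:6](=[O:2])[CH2:7]1` and the trifluoromethyl member from `C[C@@H:4]1[CH:9]=[C:8](C(F)(F)F)[CH2:7][C:6]1=[O:2]`. In each, the carbonyl carbon C6 is bonded to C4, which bears a methyl group, and to the methylene carbon C7. The group that varies sits on C8, next to C7 on one side and next to C9 on the other, and C9 is bonded to C4. C8 is itself neither end of a breaking bond. The labelled reaction of the methyl member, `C[C:8]1=[CH:9][C@H:4](C)[C:6](=[O:2])[CH2:7]1>>C[C:8](/[CH:9]=[CH:4]/C)=[CH2:7].[C-:6]#[O+:2]`, shows what must change. C4-C6 and C7-C6 break, and carbon monoxide leaves. C4-C9 and C8-C7 rise to double bonds and C6-O2 to a triple bond, while C9-C8 drops to a single bond, and a diene remains.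

From the structures alone, the forecaster reasoned that the fragment C7-C8-C9 would carry partial positive character at the transition state. It thought that this fragment would have to give up sigma electrons to the leaving carbon monoxide. A methyl group on C8 should donate into that fragment and stabilise the transition state. The forecaster argued that a trifluoromethyl group would pull density out of the same fragment, the wrong direction for what it had to do. The forecaster concluded that the methyl member would have the lower barrier by a definite gap.

What follows is electronic energy at ωB97M-V/def2-TZVP on geometries from B3LYP-D3(BJ)/def2-SVP in the gas phase wherever nothing else is named, with each barrier counted from the reactant at its lowest located minimum. The blind forecast that the methyl member would have the lower barrier does not hold: the barrier in electronic energy above the reactant at its lowest located minimum at ωB97M-V/def2-TZVP//B3LYP-D3(BJ)/def2-SVP in the gas phase for the trifluoromethyl member, 54.0 kcal/mol, is lower than that for the methyl member, 55.6 kcal/mol. As to the size of the difference, the blind forecast of 1.5 kcal/mol for the gap by which the methyl member would lie below the other, both barriers taken in electronic energy above the reactant at its lowest located minimum at ωB97M-V/def2-TZVP//B3LYP-D3(BJ)/def2-SVP in the gas phase, came out 3.1 kcal/mol too large. Set side by side for the one change on C8, the barrier in electronic energy above the reactant at its lowest located minimum at ωB97M-V/def2-TZVP//B3LYP-D3(BJ)/def2-SVP in the gas phase of the methyl member lies 1.6 kcal/mol above that of the trifluoromethyl member.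

What do the two transition states show, bond by bond? The bonds to ask about are the two that leave C6: C7-C6, which starts at the neighbour of C8, and C4-C6, which starts at the carbon beyond C9. Bond orders are Wiberg bond orders in the IAO basis, at B3LYP-D3(BJ)/def2-SVP. At the transition state of the methyl member, C4-C6 and C7-C6 are about equally far along. Between the two members, the two members are about the same in the mean share of their change in bond order that the two breaking bonds have made, the share of its change in bond order that C4-C6 has made, the share of its change in bond order that C7-C6 has made and the synchronicity, all at the transition state. Along the path, the transition state is central in both members.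

Where does the step end? Both members give carbon monoxide and a diene. The reaction energy in electronic energy between the separate, relaxed molecules of the two sides at ωB97M-V/def2-TZVP//B3LYP-D3(BJ)/def2-SVP in the gas phase for the trifluoromethyl member, 24.2 kcal/mol, and that for the methyl member, 23.7 kcal/mol, are about the same. For the barriers at the level of the geometries themselves, the barrier in electronic energy above the reactant at its lowest located minimum at B3LYP-D3(BJ)/def2-SVP in the gas phase for the methyl member, 52.8 kcal/mol, is higher than that for the trifluoromethyl member, 51.5 kcal/mol.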